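Start with what sits where in `O=C1CC[N+:9](=[CH2:2])[N-:5]1.C=CC[CH:6]=[CH2:4]>>C=CC[C@@H:6]1[CH2:2][N:9]2CCC(=O)[N:5]2[CH2:4]1`. The left-hand molecule is a five-membered ring holding a carbonyl group and two adjacent nitrogens. C2 is a bare methylene end, double-bonded to N9, which bears the formal plus charge. N5 bears the formal minus charge and sits next to the ring carbonyl. In the other molecule C4 is a methylene end, double-bonded to C6, and C6 carries the allyl group. Two bonds must form: C2-C6 and N5-C4. C2-N9 drops to a single bond, and so does C6-C4. The allyl group stays on C6.

The step drawn here, read from left to right, is a 1,3-dipolar cycloaddition of an azomethine imine to an alkene.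

From these structures the forecaster reasoned that the acyl group on N5 spreads the negative charge and makes the dipole fairly stable. It thought the allyl group gives only weak inductive donation to the reacting bond. It expected a wide frontier orbital gap between the two molecules. It argued that bending the dipole and lost translational and rotational freedom add to the electronic cost, but it was mistaken about the lost freedom, which costs free energy and not electronic energy. On the reaction energy, the forecaster reasoned that two pi bonds go and two sigma bonds come. It expected a clearly exothermic step, and it expected the stabilized dipole and its lost delocalization to cut into the gain.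

Now the numbers, for the transition state of exo shape, with allyl as the reference group. Unless something else is named, barriers are counted from the separated molecules and given in electronic energy, in the gas phase, at ωB97M-V/def2-TZVP//B3LYP-D3(BJ)/def2-SVP. The calculation gives a 10.8 kcal/mol barrier at ωB97M-V/def2-TZVP//B3LYP-D3(BJ)/def2-SVP in the gas phase, in electronic energy, above the separated molecules. The blind forecast of 19.0 kcal/mol for the barrier in electronic energy above the separated molecules at ωB97M-V/def2-TZVP//B3LYP-D3(BJ)/def2-SVP in the gas phase lies 8.2 kcal/mol over the calculated value.

That figure is bare electronic energy. Zero-point energy is the vibrational energy that a molecule keeps even in its lowest vibrational state. Including it brings a 12.4 kcal/mol barrier at ωB97M-V/def2-TZVP//B3LYP-D3(BJ)/def2-SVP in the gas phase, in electronic energy with zero-point energy, above the separated molecules. Enthalpy comes next, with an 11.7 kcal/mol barrier at ωB97M-V/def2-TZVP//B3LYP-D3(BJ)/def2-SVP in the gas phase, in enthalpy, above the separated molecules. Free energy brings a 25.5 kcal/mol barrier at ωB97M-V/def2-TZVP//B3LYP-D3(BJ)/def2-SVP in the gas phase, in free energy (harmonic, 1 atm), above the separated molecules. The low-mode treatment brings a 25.6 kcal/mol barrier at ωB97M-V/def2-TZVP//B3LYP-D3(BJ)/def2-SVP in the gas phase, in free energy (low modes after Grimme, 1 atm), above the separated molecules. Changing the standard state brings a 23.6 kcal/mol barrier at ωB97M-V/def2-TZVP//B3LYP-D3(BJ)/def2-SVP in the gas phase, in free energy (harmonic, 1 M), above the separated molecules. Both changes at once bring a 23.7 kcal/mol barrier at ωB97M-V/def2-TZVP//B3LYP-D3(BJ)/def2-SVP in the gas phase, in free energy (low modes after Grimme, 1 M), above the separated molecules.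

Back to electronic energy, to compare functionals on fixed geometries. With the saddle point and the minima on both sides kept as optimised at B3LYP-D3(BJ)/def2-SVP, the barrier in electronic energy above the separated molecules in the gas phase comes to 6.3 kcal/mol at B3LYP-D3(BJ)/def2-SVP, 9.1 kcal/mol at M06-2X/6-311+G(d,p), 4.7 kcal/mol at PBE0-D3(BJ)/def2-SVP, 8.1 kcal/mol at ωB97X-D/def2-SVP and 10.8 kcal/mol at ωB97M-V/def2-TZVP. Taking them one at a time, set against B3LYP-D3(BJ)/def2-SVP, M06-2X/6-311+G(d,p)//B3LYP-D3(BJ)/def2-SVP raises the barrier, counted from the separated molecules, by 2.8 kcal/mol; both barriers are in electronic energy in the gas phase. Next, set against B3LYP-D3(BJ)/def2-SVP, PBE0-D3(BJ)/def2-SVP//B3LYP-D3(BJ)/def2-SVP lowers the barrier, counted from the separated molecules, by 1.6 kcal/mol; both barriers are in electronic energy in the gas phase. Then, set against B3LYP-D3(BJ)/def2-SVP, ωB97X-D/def2-SVP//B3LYP-D3(BJ)/def2-SVP raises the barrier, counted from the separated molecules, by 1.8 kcal/mol; both barriers are in electronic energy in the gas phase.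

Solvent comes last, with two continuum models for each of two solvents. First, at B3LYP-D3(BJ)/def2-SVP, in electronic energy, a conductor-like polarizable continuum model of acetonitrile in place of the gas phase raises the barrier, counted from the separated molecules, by 3.8 kcal/mol. Second, at B3LYP-D3(BJ)/def2-SVP, in electronic energy, the SMD (solvation model based on density) continuum model of acetonitrile in place of the gas phase raises the barrier, counted from the separated molecules, by 3.0 kcal/mol. Third, at B3LYP-D3(BJ)/def2-SVP, in electronic energy, a conductor-like polarizable continuum model of toluene in place of the gas phase raises the barrier, counted from the separated molecules, by 2.0 kcal/mol. Fourth, at B3LYP-D3(BJ)/def2-SVP, in electronic energy, the SMD (solvation model based on density) continuum model of toluene in place of the gas phase raises the barrier, counted from the separated molecules, by 1.4 kcal/mol.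

Now where the step leads. The path shows a reaction energy of -34.9 kcal/mol at B3LYP-D3(BJ)/def2-SVP in the gas phase, in electronic energy, between the minima at the two ends of the path. It also shows a reaction energy of -38.7 kcal/mol at ωB97M-V/def2-TZVP//B3LYP-D3(BJ)/def2-SVP in the gas phase, in electronic energy, between the minima at the two ends of the path. The calculation adds a reaction energy of -45.6 kcal/mol at ωB97M-V/def2-TZVP//B3LYP-D3(BJ)/def2-SVP in the gas phase, in electronic energy, between the separate, relaxed molecules of the two sides. The blind forecast of -28.0 kcal/mol for the reaction energy in electronic energy between the separate, relaxed molecules of the two sides at ωB97M-V/def2-TZVP//B3LYP-D3(BJ)/def2-SVP in the gas phase lies 17.6 kcal/mol over the calculated value.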